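Which groups sit on the reacting atoms of `C[C:5](C)=[C:6](N)[C:1](=[O:3])[OH:2]>>C[C:5](C)([OH:2])[C:6](N)=[C:1]=[O:3]`? The reactant is an unsaturated carboxylic acid. C5 carries two methyl groups and no hydrogen. C6 carries an amino group and is bonded to C1, the carbon of the acid group, whose carbonyl oxygen is O3 and whose hydroxyl oxygen is O2. C5 and C6 share the carbon-carbon double bond of the reactant.

The class of this step gathers steps that start from one molecule, drawn from two public data sets and recomputed alike, in each of which, as here, a carbon-oxygen bond forms, a carbon-oxygen bond breaks, a carbon-carbon single bond becomes a double bond and a carbon-carbon double bond becomes a single bond. Of a structure only the changing bonds, and which of them have an atom in common, decide on membership; 10 non-hydrogen atoms is the largest member's size.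

Which bonds change, and between which atoms? The hydroxyl oxygen O2 passes from C1 to C5: C1-O2 breaks and C5-O2 forms in the same step. C6-C5 drops to a single bond, and C1-C6 rises to a double bond.

What shape do the reacting atoms take at the saddle point? There C5, C6, C1 and O2 form a ring of four atoms, and O3 lies outside it.

What is new in the product? C5 is now a saturated carbon that bears the hydroxyl group of O2 beside its two methyl groups. C1 has lost O2 and stands doubly bonded to both C6 and O3, and the product is a ketene with the amino group on C6.

Barriers from the minimum at the reactant end of the path, in electronic energy, in the gas phase, on geometries optimised at B3LYP-D3(BJ)/def2-SVP. At B3LYP/def2-SVP this step's barrier is 69.6 kcal/mol, at B3LYP-D3(BJ)/def2-SVP 69.2 kcal/mol: a move by -0.4 kcal/mol. Of its class 302 steps are computed alike: for them that move has a median of -0.4 kcal/mol, and eight of ten lie between -1.1 kcal/mol and +0.2 kcal/mol: this step lies inside that span. The class's median move is small, -0.4 kcal/mol, so it is the allowance that counts; take the barrier at B3LYP/def2-SVP of a next step computed alike and add the median of its class; the barrier at B3LYP-D3(BJ)/def2-SVP should lie within 0.7 kcal/mol of that: of the steps counted, eight of ten or more bear that out. This step's own barriers, 69.6 kcal/mol at B3LYP/def2-SVP and 69.2 kcal/mol at B3LYP-D3(BJ)/def2-SVP, differ by 0.4 kcal/mol; adding the median gives 69.2 kcal/mol and leaves 0.0 kcal/mol: within the allowance. This step belongs to the 302 steps counted.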